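`[CH2:4]=[N+:7]=[N-:2].C/[CH:1]=[CH:5]/Sc1ccccc1`

Two bonds have to be made: C4-C1 forms and N2-C5 forms. Nothing is broken outright. The partners are `[CH2:4]=[N+:7]=[N-:2]`, a chain of three heavy atoms with a methylene end C4, a central nitrogen N7 bearing a formal positive charge and a terminal nitrogen N2 bearing a formal negative charge, and `C/[CH:1]=[CH:5]/Sc1ccccc1`, an alkene in which C1 carries a methyl group and C5 carries the phenylthio group. In the drawn structures C4-N7 drops to a single bond and C1-C5 drops to a single bond. The product `C[C@H:1]1[CH2:4][N:7]=[N:2][C@@H:5]1Sc1ccccc1` is a ring of five members in which the methyl-bearing carbon is joined to the methylene carbon and the sulfur-bearing carbon to nitrogen. At the saddle point the reacting atoms C1, C4, N7, N2 and C5 form a ring of five atoms.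

The saddle point and the minima on both sides were optimised at B3LYP-D3(BJ)/def2-SVP in the gas phase; each further level is a single point on those structures. Two questions are open. How high is the barrier at each of the four levels? By how much does each of the three further levels differ from the level of the geometries?

A convention is needed for the energies: energies are given in electronic energy at B3LYP-D3(BJ)/def2-SVP in the gas phase, unless something else is named, and a barrier is counted from the separated molecules. The step then has a barrier in electronic energy above the separated molecules at B3LYP-D3(BJ)/def2-SVP in the gas phase that comes to 14.3 kcal/mol. The same functional with another basis set yields a barrier in electronic energy above the separated molecules at B3LYP-D3(BJ)/def2-TZVP//B3LYP-D3(BJ)/def2-SVP in the gas phase that comes to 16.5 kcal/mol. With the second functional, the calculation finds a barrier in electronic energy above the separated molecules at ωB97X-D/def2-SVP//B3LYP-D3(BJ)/def2-SVP in the gas phase that comes to 18.0 kcal/mol. The remaining level returns a barrier in electronic energy above the separated molecules at ωB97X-D/6-311+G(d,p)//B3LYP-D3(BJ)/def2-SVP in the gas phase that comes to 18.6 kcal/mol.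

The reaction energies are taken in the same order of levels. The starting value is a reaction energy in electronic energy between the separate, relaxed molecules of the two sides at B3LYP-D3(BJ)/def2-SVP in the gas phase that comes to -33.7 kcal/mol. Next stands a reaction energy in electronic energy between the separate, relaxed molecules of the two sides at B3LYP-D3(BJ)/def2-TZVP//B3LYP-D3(BJ)/def2-SVP in the gas phase that comes to -29.1 kcal/mol. Ring closure is then assigned a reaction energy in electronic energy between the separate, relaxed molecules of the two sides at ωB97X-D/def2-SVP//B3LYP-D3(BJ)/def2-SVP in the gas phase that comes to -40.4 kcal/mol. The fourth entry is a reaction energy in electronic energy between the separate, relaxed molecules of the two sides at ωB97X-D/6-311+G(d,p)//B3LYP-D3(BJ)/def2-SVP in the gas phase that comes to -40.1 kcal/mol.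

Now the shifts of the barrier against the level of the geometries. Going from B3LYP-D3(BJ)/def2-SVP to B3LYP-D3(BJ)/def2-TZVP//B3LYP-D3(BJ)/def2-SVP, in electronic energy in the gas phase, raises the barrier, counted from the separated molecules, by 2.2 kcal/mol. Going from B3LYP-D3(BJ)/def2-SVP to ωB97X-D/def2-SVP//B3LYP-D3(BJ)/def2-SVP, in electronic energy in the gas phase, raises the barrier, counted from the separated molecules, by 3.6 kcal/mol. Going from B3LYP-D3(BJ)/def2-SVP to ωB97X-D/6-311+G(d,p)//B3LYP-D3(BJ)/def2-SVP, in electronic energy in the gas phase, raises the barrier, counted from the separated molecules, by 4.2 kcal/mol.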